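`O=[C:6]=[CH2:3].CC[C:4]#[C:1]N(C)C(C)=O`

Bonds to make: C3-C4 and C6-C1, in `O=[C:6]=[CH2:3].CC[C:4]#[C:1]N(C)C(C)=O>>CC[C:4]1=[C:1](N(C)C(C)=O)[C:6](=O)[CH2:3]1`. As drawn, from left to right, this step is a [2+2] cycloaddition of a ketene with an alkyne to a cyclobutenone.

The left side has two molecules. The ketene `[CH2:3]=[C:6]=O` has a methylene end, C3, joined by a double bond to its central carbon, C6. C6 also carries the oxygen, through a second double bond. The alkyne `CC[C:4]#[C:1]N(C)C(C)=O` has C1 and C4 joined by a triple bond, and its two ends differ. C4 carries an ethyl group. C1 carries a nitrogen, and that nitrogen bears a methyl group and an acetyl group.

The right side has one molecule, the cyclobutenone `CC[C:4]1=[C:1](N(C)C(C)=O)[C:6](=O)[CH2:3]1`, with a ring of four carbons. As drawn, the methylene end of the ketene bonds to the ethyl-bearing alkyne carbon: C3-C4 is a new bond. The central carbon of the ketene bonds to the nitrogen-bearing alkyne carbon: C6-C1 is the other new bond. Neither molecule loses a bond outright. C3-C6 drops to a single bond. C1-C4, triple on the left, is the double bond of the ring on the right. C6 is now the carbonyl carbon of the ring, and the nitrogen stands on the alkene carbon directly bonded to it. The ethyl group stands on the alkene carbon bonded to the ring methylene.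

Both reaction energies are differences between the separate, relaxed molecules of the two sides, product side less reactant side; energies, geometries and harmonic frequencies alike come from B3LYP-D3(BJ)/def2-SVP, gas phase; in this class two molecules become one; free energies are for ideal gases at 298.15 K, each species at 1 atm. This step has an electronic reaction energy of -46.5 kcal/mol; in free energy it stands at -27.5 kcal/mol: a correction of +19.0 kcal/mol. Two molecules end as one, so free motion has turned into vibration: the entropy term alone comes to +15.1 kcal/mol; zero-point energy and thermal enthalpy make up the other +3.9 kcal/mol of the correction. Over all 22,021 computed steps in which two molecules become one, whatever their class, none larger than 28 non-hydrogen atoms, around a median of +18.1 kcal/mol, four in five of the corrections lie from +16.1 kcal/mol to +19.7 kcal/mol; where no class is known, add 18.1 kcal/mol to the electronic reaction energy and keep a margin of 2.0 kcal/mol. That margin comes from the classes counted, most of them cycloadditions, and does not hold for every class: many steps that join two molecules add only about 15 kcal/mol. Among 76 counted steps of this class the median correction is +15.9 kcal/mol; +15.0 kcal/mol to +17.3 kcal/mol holds four in five; this step's own correction lies over that range. To estimate the reaction energy in free energy of a further step of this class, add 15.9 kcal/mol to its electronic reaction energy and allow 1.4 kcal/mol (how far that range reaches from its median); the margins told here describe the correction's spread, not the reaction energy's accuracy. For this step the coarser estimate is -28.4 kcal/mol, the computed value -27.5 kcal/mol: 0.9 kcal/mol away, inside the coarser rule's margin of 2.0 kcal/mol. The class's rule on this step: -46.5 kcal/mol plus 15.9 kcal/mol gives -30.6 kcal/mol, 3.1 kcal/mol from the computed -27.5 kcal/mol, outside the class's margin of 1.4 kcal/mol; of the two the rule by the count of molecules lands nearer.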